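Here is the problem as it is set. Propene `C=CC` and the acid `C#CC(=O)O` add to give the ester `C#CC(=O)OC(C)C`, written with labels as `C[CH:6]=[CH2:3].C#C[C:4](=[O:8])[OH:9]>>C#C[C:4]([O:8][CH:6](C)[CH3:3])=[O:9]`. How high is the barrier, and which of the forming bonds C3-H9 and C6-O8 has come further at the transition state? The saddle point and the energies are the RGD1 data set's: electronic energies at B3LYP-D3/TZVP in the gas phase, each side as the set optimised it, each molecule on its own. The set assigned the saddle point to this reaction with a trained classifier and reports no path followed from it at a DFT level. Bond orders (Wiberg, IAO basis) and IAO charges are ours, at B3LYP-D3(BJ)/def2-SVP on the set's geometries.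

Now you solve it, and you begin with the drawn structures. Which bonds change? C3-H9 forms, C6-O8 forms, and O9-H9 breaks. In the reactant C4 is drawn with a double bond to O8 and a single bond to O9, and in the product the two oxygens have swapped these roles. The alkene bond C6-C3 drops to a single bond. What shape does the saddle point have? The reacting atoms H9, C3, C6, O8, C4 and O9 form a ring of six.

What would you say about the numbers with no computer at hand? The forecaster reasoned that a neutral acid adding to an alkene without a catalyst should be difficult. It thought the alkynyl group on C4 would ease the transfer of H9 only slightly, so it expected a high barrier. The forecaster pictured H9 as having left O9 considerably, and it expected the new bond to C3 to be the longer of the two contacts of H9.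

How high is the climb? The calculation gives a barrier of 24.4 kcal/mol above the separate reactants. On that height: the blind forecast of 38.0 kcal/mol for the barrier came out 13.6 kcal/mol too high. Across the whole step you find a reaction energy of -18.7 kcal/mol. The way back has a reverse barrier above the product that comes to 43.1 kcal/mol.

Where does H9 sit? The optimised saddle point shows C3-H9 at 1.26 Å and C6-O8 at 2.18 Å and O9-H9 at 1.40 Å at the transition state. The forecast of 1.35 Å for C3-H9 came out 0.09 Å too long, which counts as a hit. For the oxygen side of H9, the forecast of 1.25 Å for O9-H9 came out 0.15 Å too short, which counts as a hit. Even so, the guess that C3-H9 would be the longer of the two contacts of H9 did not hold.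

How far has each forming bond come? In shares of change, C3-H9 has made 56% of its change in bond order, and C6-O8 has made 29% of its change in bond order.

Answer: a barrier of 24.4 kcal/mol above the separate reactants at B3LYP-D3/TZVP; C3-H9 further along than C6-O8 at the transition state.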